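I start with the groups on the reacting atoms, in this drawing: `C/[CH:6]=[C:5](/C)N.O[C:7]#[N:3]>>C[C@H:6]1[N:3]=[C:7](O)[C@@:5]1(C)N`. C5 carries an amino group and a methyl group. C6 carries a methyl group and a hydrogen. A double bond joins C5 and C6. In the second molecule C7 carries a hydroxyl group and is joined to N3 by a triple bond. Those are the four atoms that react.

I commit to the bookkeeping now. C5-C7 forms. C6-N3 forms. That makes two new bonds. On the product side C5-C6 is a single bond and C7-N3 is a double bond. So a four-membered ring closes, with C5, C7, N3 and C6 in turn around it. C5 ends up on the ring with its amino group and its methyl group. C7 keeps its hydroxyl group.

Next I take up a forecast made from the structures alone. The forecaster reasoned that the amino group on C5 would push electron density to C6. It reasoned that this would make C6 the nucleophilic end of the alkene. The forecaster thought that C5 could carry positive charge. It mistook N3 for the place where the second molecule could accept a new bond from a nucleophile, though the electrophilic end of that molecule's triple bond is the carbon, C7. From that mistaken premise one would expect C6 to reach out to N3 and C5 to swing onto C7 only afterward. The forecaster argued that a four-centre closure with both bonds growing at once would be hard. It expected one transition state with the path running in two stages. The forecaster reasoned that the charge separation would set the barrier, and that the amino group and the hydroxyl would lower it. The forecaster guessed a figure for that barrier. It judged that the transition state would be central.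

Now I turn to the calculation, and I fix my terms once. What follows is electronic energy at B3LYP-D3(BJ)/def2-SVP in the gas phase wherever nothing else is named, with each barrier counted from the complex of the two partners. For the bonds, the bond orders are of Wiberg's kind, in the IAO basis.

I want two distances on the climb: C5 to C7, and C6 to N3. 24% into the stretch of the path in which the bonds change, the electronic energy at B3LYP-D3(BJ)/def2-SVP in the gas phase stands at 30.4 kcal/mol above the complex of the two partners; C5-C7 is 2.05 Å long (bond order 0.16), C6-N3 is 2.50 Å long (0.05).

Where does the transition state lie? The transition state comes at 53% of the stretch of the path in which the bonds change. The blind forecast that the transition state would be central holds: judged by how far the bond changes have come, the transition state is central.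

How high is that summit? The climb comes out as a 49.7 kcal/mol barrier in electronic energy above the complex of the two partners at B3LYP-D3(BJ)/def2-SVP in the gas phase. Beside it I set a 47.5 kcal/mol barrier in electronic energy above the complex of the two partners at ωB97M-V/def2-TZVP//B3LYP-D3(BJ)/def2-SVP in the gas phase. The blind forecast of 30.0 kcal/mol for the barrier in electronic energy above the complex of the two partners at B3LYP-D3(BJ)/def2-SVP in the gas phase came out 19.7 kcal/mol too low.

Do the bonds change together or one after the other? I take each new bond in turn. C5-C7 is half changed at 42% of the stretch of the path in which the bonds change, and C6-N3 is half changed at 69% of that stretch. At the summit I compare the two again. C5-C7 is further along than C6-N3 at the transition state. Now the sequence. The blind forecast that C6-N3 would change before C5-C7 along the path does not hold: along the path C5-C7 changes before C6-N3. As for the shape of the path, the forecast that the path would run in two stages does not hold: along the path the bonds change in one stage.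

Past the summit, I return to the same two distances. 98% into the stretch of the path in which the bonds change, the electronic energy at B3LYP-D3(BJ)/def2-SVP in the gas phase stands at 25.0 kcal/mol above the complex of the two partners; C5-C7 is 1.51 Å long (bond order 0.93), C6-N3 is 1.59 Å long (0.85). The point at 98% of that stretch is not the path's end: its energy stands 38.1 kcal/mol above the minimum at the product end of the path. The calculation gives a reaction energy in electronic energy between the minima at the two ends of the path at B3LYP-D3(BJ)/def2-SVP in the gas phase that comes to -13.1 kcal/mol.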